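In `C#C[C@H:4]([CH:6]=O)[CH2:2][OH:3]` the central carbon C4 carries four different partners: an ethynyl group, a hydrogen, the formyl carbon C6 and the methylene carbon C2, which in turn bears the hydroxyl oxygen O3. The aldehyde and the alcohol are thus both attached through C4, and O3 stands three bonds away from C6 along the chain O3, C2, C4, C6. The products are `C#CC=C` and `O=CO`. Reading one side against the other, the whole change is `C#C[C@H:4]([CH:6]=O)[CH2:2][OH:3]>>C#C[CH:4]=[CH2:2].O=[CH:6][OH:3]`. The oxygen O3 leaves C2 and ends on C6: O3-C6 forms, while O3-C2 breaks and C4-C6 breaks. What remains of the carbon skeleton is the pair C2 and C4, and C2-C4 rises to a double bond next to the untouched triple bond. The hydrogen on O3 stays where it is, so the hydroxyl group moves as a unit and the formyl group becomes the acid.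

At the saddle point the reacting atoms O3, C2, C4 and C6 form a ring of four atoms. The saddle point and the minima on both sides of it were optimised at B3LYP-D3(BJ)/def2-SVP, and every other level discussed below is a single point on those geometries.

Two questions are then open. How high is the barrier for an exchange of this kind, in which two bonds break and one forms within a four-membered arrangement? And how much does the answer depend on the level at which it is evaluated? For what follows, energies are given in electronic energy at B3LYP-D3(BJ)/def2-SVP in the gas phase, unless something else is named, and a barrier is counted from the minimum at the reactant end of the path. Taking the levels one after another, on the geometries optimised at B3LYP-D3(BJ)/def2-SVP, the saddle point's and those of the minima on both sides, the barrier in electronic energy above the minimum at the reactant end of the path in the gas phase comes to 55.8 kcal/mol at B3LYP-D3(BJ)/def2-SVP, 55.9 kcal/mol at B3LYP/def2-SVP and 59.8 kcal/mol at ωB97M-V/def2-TZVP. The comparison of the two B3LYP entries isolates one term: at B3LYP-D3(BJ)/def2-SVP, in electronic energy, the D3(BJ) dispersion term moves the barrier, counted from the minimum at the reactant end of the path, by 0.1 kcal/mol, which counts as about the same. For the remaining level, set against B3LYP-D3(BJ)/def2-SVP, ωB97M-V/def2-TZVP//B3LYP-D3(BJ)/def2-SVP raises the barrier, counted from the minimum at the reactant end of the path, by 4.0 kcal/mol, both in electronic energy in the gas phase.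

What of the energy balance between the two ends of the path? The geometry's own level yields a -7.7 kcal/mol reaction energy in electronic energy between the minima at the two ends of the path at B3LYP-D3(BJ)/def2-SVP in the gas phase. With the dispersion term left out, the calculation finds a -9.4 kcal/mol reaction energy in electronic energy between the minima at the two ends of the path at B3LYP/def2-SVP//B3LYP-D3(BJ)/def2-SVP in the gas phase. The third evaluation comes to a -4.7 kcal/mol reaction energy in electronic energy between the minima at the two ends of the path at ωB97M-V/def2-TZVP//B3LYP-D3(BJ)/def2-SVP in the gas phase.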